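What can be read off the drawing before any number is asked for? The reactant is `[H]/N=[C:4](/[NH:8]N)[C:2](C)(C)[C:3]#N`. C2 is a quaternary carbon that bears two methyl groups, the cyano carbon C3 and the amidine-type carbon C4. C4 carries an imine nitrogen with its hydrogen and the nitrogen N8, and N8 bears one hydrogen and a terminal amino group. The products are `C[C:2](C)=[C:4]=N` and `N#[C:3][NH:8]N`. Reading one side against the other, N8-C3 forms, C2-C3 breaks and N8-C4 breaks. C2, C3, N8 and C4 are the reacting atoms, and they close a ring of four atoms at the transition state.

What would one say with the structures alone? The forecaster reasoned that N8 would attack the cyano carbon as the natural opening motion, so that N8-C3 should change before C2-C3. It reasoned that the cleavage of N8-C4 would come only once the four-membered arrangement was set up. The forecaster concluded that this sequence should give a path in two stages through one transition state, and that the transition state should be central. On the cost, the forecaster argued that a four-membered arrangement would align its orbitals poorly and that two single bonds would have to be cleaved. It thought the methyl groups on C2, the lone pair of the imine nitrogen and the cyano carbon as a willing partner for N8 would help somewhat, and it expected a high barrier all the same.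

A sceptic needs conventions before numbers. For the energies, barriers are counted from the minimum at the reactant end of the path; unless something else is named they are given in electronic energy, in the gas phase, at B3LYP-D3(BJ)/def2-SVP. For the bonds, charges are IAO charges and bond orders are Wiberg bond orders in the IAO basis.

Where do the four atoms stand at the start of the stretch, and what has the molecule paid by then? In the calculation, at 2% of the stretch of the path in which the bonds change the electronic energy at B3LYP-D3(BJ)/def2-SVP in the gas phase is 29.3 kcal/mol above the minimum at the reactant end of the path, with N8-C3 at 2.23 Å (bond order 0.06), C2-C3 at 1.54 Å (0.98), N8-C4 at 1.39 Å (1.08).

The next thing to look at is the top of the profile, and there the two bonds of N8 side by side with the bond between C2 and the cyano carbon. Here at 55% of that stretch the energy is 84.9 kcal/mol, with N8-C3 at 1.45 Å (bond order 0.91), C2-C3 at 2.27 Å (0.23), N8-C4 at 1.59 Å (0.75). This is the saddle point itself: the transition state comes at 55% of the stretch of the path in which the bonds change.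

How high is that, stated as a barrier? The path's own level gives a barrier of 84.9 kcal/mol in electronic energy above the minimum at the reactant end of the path at B3LYP-D3(BJ)/def2-SVP in the gas phase. A single-point energy on the same geometry yields a barrier of 90.6 kcal/mol in electronic energy above the minimum at the reactant end of the path at ωB97M-V/def2-TZVP//B3LYP-D3(BJ)/def2-SVP in the gas phase. Against the height, the blind forecast of 42.0 kcal/mol for the barrier in electronic energy above the minimum at the reactant end of the path at B3LYP-D3(BJ)/def2-SVP in the gas phase was 42.9 kcal/mol too low.

Do the three bonds change as one? For the two bonds of N8, along the path N8-C3 changes before N8-C4. For the two bonds that break, along the path N8-C4 lags behind C2-C3. That leaves the pair at the cyano carbon, and on that pair the blind forecast that N8-C3 would change before C2-C3 along the path stays open: the calculation does not settle it.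

What of the form of the profile? The forecast that the path would run in two stages holds: the path runs in two stages through a single transition state, with no minimum between them.

Last comes the place of the saddle point. The forecast that the transition state would be central does not hold: judged by how far the bond changes have come, the transition state is late.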